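`[CoH:1]<-1(<-[C-]#[O+])(<-[CH2:5]=[CH:3]1C[C@H](C[C@@H]1[C@@]2(C)CCCC(C)([C@@H]2CC=C1C)C)O)(<-[C-]#[O+])<-[C-:4]#[O+]`

The organic partner is a decalin with an angular methyl group, a ring carbon holding a pair of methyl groups, and a methyl-bearing ring alkene; from the ring carbon next to that alkene runs a side chain with a secondary alcohol, and the chain ends in the terminal alkene C5-C3, which sits on Co1 in a hydrido carbonyl cobalt complex: `[CoH:1]<-1(<-[C-]#[O+])(<-[CH2:5]=[CH:3]1C[C@H](C[C@@H]1[C@@]2(C)CCCC(C)([C@@H]2CC=C1C)C)O)(<-[C-]#[O+])<-[C-:4]#[O+]>>[Co:1]([CH2:5][CH2:3]C[C@@H](O)C[C@@H]1[C@]2(CCCC(C)([C@@H]2CC=C1C)C)C)(<-[C-]#[O+])(<-[C-:4]#[O+])<-[C-]#[O+]`

An arrow marks a ligand atom that lends electrons to the metal, and arrows from neighbouring carbons stand for one side-on hold. The step is a hydride shift from cobalt to the inner carbon of a bound alkene. Around the metal, the drawing gives the hydride H1 and the terminal alkene at the start. The ligands on Co1 at the start include three carbon monoxide ligands. The ring alkene and the hydroxyl group carry no bond to Co1 in either structure; the action lies at the metal and the carbons of the terminal alkene, and the carbonyl C4 is the labelled ligand to follow. The origin of both geometries and energies is a neural network potential named OrbMol v2; OrbMol v2 imitates ωB97M-V/def2-TZVPD, and a small network taught at that level on like steps corrected energies and geometries alike. C3-H1 forms, and Co1-H1 and Co1-C3 pass into an agostic contact. In the final structure the chain is an alkyl group on Co1 through C5, and C3 is a methylene carbon carrying the former H1.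

The drawing leaves several matters open. How does the alkene stand against the hydride before anything moves? At the start the alkene is already lined up with the bond from Co1 to H1. Where does the carbonyl C4 stand on the metal? On Co1, C4 starts opposite H1, and at the end it stands beside H1. One arrangement of the ligands was computed. Does the alkyl complex keep any hold on the atoms of the new bond? At the end H1 and C3 are held by Co1 in an agostic contact that is not drawn. Which spin state applies? All three points were calculated with paired spins, as a singlet.

How far has H1 travelled at each point? At the saddle point C3-H1 is 1.65 Å, at the end 1.17 Å. Co1-H1 runs from 1.48 Å through 1.49 Å in the transition state to 1.75 Å. What does the metal do with C3 along the way? Co1-C3 passes from 2.25 Å through 2.15 Å in the transition structure to 2.23 Å. What becomes of the alkene bond itself? At the start C3-C5 is 1.36 Å, at the transition state 1.40 Å, at the end 1.50 Å. How do the other contacts on Co1 respond? Co1-C5 is 2.08 Å at the saddle and 1.96 Å at the end, and at the saddle point Co1-C4 measures 1.78 Å; it is 1.80 Å at the start and 1.77 Å at the end. Which angles describe the moving hydrogen? At the transition state the angle Co1-H1-C3 comes to 86°, and the angle C5-Co1-H1 measures 89° at the saddle point.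

What does the step cost, and what does it return? Numbers mean gas-phase electronic energy, counted from the first minimum. The step crosses a saddle point 2.1 kcal/mol above the start. One starting conformer underlies the barrier. Counted from the start, the final form is 6.3 kcal/mol lower. How far can a barrier of this size be trusted? In one direction, forward or back, the barrier is near the error of the method. Electronic energies include no zero-point energy, and a hydrogen moves in this step. What of the ring alkene and the alcohol as alternative sites? No other reactive group of the molecule was tried. The earlier and later steps of the cycle were not computed. The calculation did not choose which carbon ends on cobalt; the drawing set it.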